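On seeing `N1CCCN(CC1)c1cc(cnc1)[C@@H]1[C@@H](C[CH2:2]OC)C1.c1cc2c(C([N:9](C2=O)[O:3])=O)cc1>>c1ncc(cc1[C@@H]1[C@@H](C[CH:2]OC)C1)N1CCCNCC1.c1c2C(=O)[N:9](C(c2ccc1)=O)[OH:3]` the forecaster thought at once of the ether oxygen on C2. This is a hydrogen atom transfer to the phthalimide N-oxyl radical. In the substrate C2 carries H2, a second hydrogen, the methoxy oxygen and a methylene carbon. This methylene links C2 to a cyclopropane ring. The cyclopropane ring bears a pyridine ring, and the pyridine carries a seven-membered ring with two nitrogen atoms. The phthalimide oxyl is a five-membered imide ring with two carbonyl groups, fused to a benzene ring. O3 sits on N9 of the imide. Between the two sides, C2-H2 breaks and H2-O3 forms. In the products C2 is a carbon radical and O3 bears the former H2.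

The forecaster saw the structures, the changing bonds, the method and the questions, but no number. The forecaster reasoned that the lone pair of the ether oxygen would overlap with the developing half-filled orbital and weaken the C2-H2 bond compared with a plain alkane bond. The forecaster argued that the two carbonyl groups of the imide would make O3 electrophilic. A polarised transition state should gain from this match, with some positive character on C2 and negative character on the oxyl. The forecaster judged that the H2-O3 bond would be somewhat weaker than the C2-H2 bond, so the step should be mildly uphill. The intrinsic barrier for hydrogen transfer between carbon and an oxyl radical was thought to be moderate. The forecaster pictured a somewhat late transition state because the step should be uphill. C2-H2 should be stretched there, and H2-O3 should be fairly well formed.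

Energies are gas-phase electronic energy, measured from the complex of both partners. Behind geometries and energies stands the neural network potential OrbMol v2. The potential was trained to match ωB97M-V with def2-TZVPD. Every electronic energy holds a correction from a small network taught on like steps at the potential's target DFT level. The climb to the transition state comes out as a barrier of 23.4 kcal/mol. The blind forecast of 13.0 kcal/mol for the barrier lies 10.4 kcal/mol under the calculated value. Beyond the transferring hydrogen, the optimised structures have N9-O3 measuring 1.25 Å in the path's first minimum, N9-O3 measuring 1.33 Å in the transition structure and N9-O3 measuring 1.37 Å at the path's end. The breaking bond appears with C2-H2 measuring 1.10 Å at the path's start and C2-H2 measuring 1.31 Å in the transition structure. The forecast of 1.31 Å for C2-H2 is exactly the calculated value. The forming bond appears with H2-O3 at 0.98 Å at the path's product end and H2-O3 measuring 1.27 Å at the saddle point. The forecast of 1.21 Å for H2-O3 is 0.06 Å shorter than the calculated value. One arrangement and conformer of the partners was followed, and a lower one may exist. Zero-point energy is not part of the electronic energies, while a hydrogen moves in this step.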